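In `F[C:3]([CH:2]=[CH2:5])=[CH2:4].CSC1=CC(=O)[CH:9]=[CH:1]C1=O>>CSC1=CC(=O)[C@H:9]2[CH2:4][C:3](F)=[CH:2][CH2:5][C@H:1]2C1=O`, a fluorine atom sits on C3, an inner carbon of the diene, and C3 is bonded to the methylene end C4; the other inner carbon, C2, carries hydrogen and is bonded to the methylene end C5. On the other partner, C1 and C9 are joined by a double bond in a six-membered ring, and each of them is bonded to a carbonyl carbon. The carbonyl group beside C1 is attached to the ring carbon that bears the methylthio group, and the carbonyl group beside C9 is attached to a ring carbon that bears hydrogen. As drawn, from left to right, this step is a Diels-Alder reaction. Two bonds form, C5-C1 and C4-C9, and a new six-membered ring closes. In the drawing, C2-C3 rises to a double bond, while C5-C2, C3-C4 and C1-C9 each drop to a single bond. At the transition state the reacting atoms form a ring of six atoms, and its shape is endo.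

How high is the climb to this saddle point, and what becomes of that figure as one kind of energy replaces another? For the starting figure, unless something else is named, an energy here is an electronic energy at ωB97M-V/def2-TZVP on geometries from B3LYP-D3(BJ)/def2-SVP in the gas phase and a barrier is counted from the separated molecules. On that footing the calculation gives a barrier of 14.2 kcal/mol in electronic energy above the separated molecules at ωB97M-V/def2-TZVP//B3LYP-D3(BJ)/def2-SVP in the gas phase. The next kind of energy comes with a barrier of 15.7 kcal/mol in electronic energy with zero-point energy above the separated molecules at ωB97M-V/def2-TZVP//B3LYP-D3(BJ)/def2-SVP in the gas phase. Then stands a barrier of 15.0 kcal/mol in enthalpy above the separated molecules at ωB97M-V/def2-TZVP//B3LYP-D3(BJ)/def2-SVP in the gas phase. The computed saddle point next shows a barrier of 29.3 kcal/mol in free energy (harmonic, 1 atm) above the separated molecules at ωB97M-V/def2-TZVP//B3LYP-D3(BJ)/def2-SVP in the gas phase.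

The treatment of low modes after Grimme gives each vibration an entropy between that of a harmonic oscillator and that of a free rotor, and the softer the vibration, the closer to the rotor, while zero-point energy and enthalpy stay harmonic. That treatment brings a barrier of 30.0 kcal/mol in free energy (low modes after Grimme, 1 atm) above the separated molecules at ωB97M-V/def2-TZVP//B3LYP-D3(BJ)/def2-SVP in the gas phase. A change of standard state brings a barrier of 27.4 kcal/mol in free energy (harmonic, 1 M) above the separated molecules at ωB97M-V/def2-TZVP//B3LYP-D3(BJ)/def2-SVP in the gas phase. The same change on the other treatment brings a barrier of 28.1 kcal/mol in free energy (low modes after Grimme, 1 M) above the separated molecules at ωB97M-V/def2-TZVP//B3LYP-D3(BJ)/def2-SVP in the gas phase.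

Where does the step lead? The step ends with a -40.4 kcal/mol reaction energy in electronic energy between the minima at the two ends of the path at ωB97M-V/def2-TZVP//B3LYP-D3(BJ)/def2-SVP in the gas phase. The calculation also reports a -36.0 kcal/mol reaction energy in electronic energy between the minima at the two ends of the path at B3LYP-D3(BJ)/def2-SVP in the gas phase.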